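Notes on this step, read off `Fc1ccccc1[C:7]#[N+:5][S-:2].OC[C:6]#[CH:1]>>OC[c:6]1[c:7](-c2ccccc2F)[n:5][s:2][cH:1]1`: an ortho-fluorophenyl group sits on C7, a hydroxymethyl group sits on C6, and C1 carries one hydrogen. As drawn, from left to right, this step is a 1,3-dipolar cycloaddition of a nitrile sulfide to an alkyne. In `Fc1ccccc1[C:7]#[N+:5][S-:2]`, the nitrile carbon C7 is bonded to the aryl ring and to N5, which carries the formal positive charge; S2, the terminal atom of the chain, carries the formal negative charge. `[CH:1]#[C:6]CO` is a terminal alkyne: C1 is the end carbon, C6 the internal one, and the hydroxyl oxygen sits on the methylene carbon attached to C6. Two bonds form: C7-C6 forms between the nitrile carbon and the internal alkyne carbon, and S2-C1 forms between the sulfur and the terminal alkyne carbon. C7-N5 and C6-C1, both drawn triple in the reactants, stand as ring bonds in `OC[c:6]1[cH:1][s:2][n:5][c:7]1-c1ccccc1F`, a five-membered ring of C1, S2, N5, C7 and C6. There the aryl-bearing C7 and the hydroxymethyl-bearing C6 are neighbours, and the unsubstituted ring carbon C1 is bonded to S2.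

One level serves throughout, B3LYP-D3(BJ)/def2-SVP, and the energies are electronic; a solvent model enters by single points alone, on the geometries optimised in the gas phase; each barrier stands above the separated molecules. For this step a barrier of 6.4 kcal/mol in the gas phase stands beside one of 7.6 kcal/mol in a conductor-like polarizable continuum model of toluene, a shift of +1.2 kcal/mol with the change of medium. In the class as counted, 413 steps, eight of ten shifts lie from +1.0 kcal/mol to +2.0 kcal/mol, around a median of +1.3 kcal/mol; this step is one of the counted; it lies within that span. Should a further step of the class come up, the class's rule gives that step's barrier in the conductor-like model of toluene as the one in the gas phase plus 1.3 kcal/mol, in most cases within 0.7 kcal/mol, the span's greatest distance from the median; the margin is on the shift alone, not on how true the continuum model is; the margin of this class is larger than half of its median shift (0.7 kcal/mol against 1.3 kcal/mol): in eight of ten counted steps the barrier shifts the same way, by +1.0 kcal/mol at one end and +2.0 kcal/mol at the other. On the present step 6.4 kcal/mol plus 1.3 kcal/mol comes out at 7.7 kcal/mol, while the conductor-like model of toluene gives 7.6 kcal/mol; the two lie 0.1 kcal/mol apart, inside the margin; the barrier in the gas phase, left as it is, lies 1.2 kcal/mol from the value computed in the conductor-like model of toluene.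

How often such an estimate holds was counted on some computed cases of the class; for further cases it may hold less often.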